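`C[n:5]1[n:3][n:7][c:4](-c2ccccc2C2CC2)[n:9]1`

C4-N7 and N5-N3 are the two bonds that have to break, and no bond has to be made, in `C[n:5]1[n:3][n:7][c:4](-c2ccccc2C2CC2)[n:9]1>>C[N-:5][N+:9]#[C:4]c1ccccc1C1CC1.[N:3]#[N:7]`. As drawn, from left to right, this step is a loss of dinitrogen from a 2-substituted tetrazole to a nitrile imine.

What does the reactant look like around these bonds? `C[n:5]1[n:3][n:7][c:4](-c2ccccc2C2CC2)[n:9]1` has a five-membered ring of four nitrogen atoms and one carbon, in the sequence N5, N3, N7, C4, N9, with N9 closing back onto N5. A methyl group sits on N5, and a phenyl ring sits on C4. That phenyl ring bears a cyclopropyl group on the carbon next to the one bonded to C4.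

Which atoms leave? N3 and N7, neighbours in the ring, depart as `[N:3]#[N:7]`. N3 is cut from N5 and N7 from C4, and N3-N7 is drawn as a triple bond in that small molecule.

What remains? The other product, `C[N-:5][N+:9]#[C:4]c1ccccc1C1CC1`, is an open chain that runs from the methyl group through N5 and N9 to C4 and on to the phenyl ring. C4-N9 is drawn there as a triple bond. N5 bears a formal negative charge and N9 a formal positive charge, while the reactant is drawn with no formal charges.

How many neighbours do the two ring atoms at the broken bonds keep? C4 has three neighbours in the reactant and two in the product, and N5 likewise has three and then two.

The structures are the gas-phase ones throughout, and a solvent model is laid on them in single-point calculations; each barrier stands above the reactant at its lowest located minimum; every barrier here is an electronic energy at B3LYP-D3(BJ)/def2-SVP.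

This step has a barrier of 45.5 kcal/mol in a conductor-like polarizable continuum model of acetonitrile and one of 46.6 kcal/mol in the SMD (solvation model based on density) continuum model of acetonitrile: a change of +1.1 kcal/mol.

Taking the 274 counted steps of the class together, the barrier shifts by a median of +1.1 kcal/mol, in eight of ten steps by +0.7 kcal/mol to +1.3 kcal/mol; this step belongs to those counted and lies within that span.

As for a further step of this class, the class's rule gives that step's barrier in the SMD model of acetonitrile as the one in the conductor-like model of acetonitrile plus 1.1 kcal/mol; the margin that goes with the estimate is 0.4 kcal/mol (so far does the span reach from its median); the margin takes up the spread of the shift: how near a continuum model comes to a real solvent is another matter.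

For the step at hand, 45.5 kcal/mol plus 1.1 kcal/mol gives 46.6 kcal/mol, the very value computed in the SMD model of acetonitrile, to the tenth; the barrier in the conductor-like model of acetonitrile, left as it is, lies 1.1 kcal/mol from the value computed in the SMD model of acetonitrile.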